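When `[CH2:3]=[N+:4]=[N-:7]` meets `C[C:5]#[C:9]c1cccnc1`, which alkyne carbon ends up bonded to the methylene carbon C3?

Start with what the drawings give. The first molecule is a chain of three atoms, C3, N4 and N7, with the formal plus on N4 and the formal minus on N7. The second has a carbon-carbon triple bond, C5-C9, with a methyl group on C5 and the pyridine ring on C9. Each end of the chain has to bond to one end of the triple bond, and that leaves two pairings.

Path 1 is drawn as `[CH2:3]=[N+:4]=[N-:7].C[C:5]#[C:9]c1cccnc1>>C[C:5]1=[C:9](c2cccnc2)[N:7]=[N:4][CH2:3]1`. Here C3-C5 and N7-C9 form: the methylene carbon goes onto the methyl-bearing carbon, and the terminal nitrogen goes onto the ring-bearing carbon. Path 2 is drawn as `[CH2:3]=[N+:4]=[N-:7].C[C:5]#[C:9]c1cccnc1>>C[C:5]1=[C:9](c2cccnc2)[CH2:3][N:4]=[N:7]1`. Here C3-C9 and N7-C5 form, the opposite pairing. Either way a ring of five atoms closes, C3-N4 drops to a single bond, and C5-C9 goes from triple to double as drawn. The two products are `C[C:5]1=[C:9](c2cccnc2)[N:7]=[N:4][CH2:3]1` and `C[C:5]1=[C:9](c2cccnc2)[CH2:3][N:4]=[N:7]1`. In the first, the ring-bearing carbon is bonded to N7; in the second, the methyl-bearing carbon is.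

Three things are open. How high is the barrier on each path? Do the two products differ in reaction energy? And do the two transition states differ in how the new bonds come along?

Now the walk up to each transition state. On both paths the reacting atoms form a ring of five atoms there: C3, N4, N7, C5 and C9. A note for everything on bonds and atoms from here on: the charges are IAO charges and the bond orders are of Wiberg's kind, in the IAO basis, at B3LYP-D3(BJ)/def2-SVP. How far along the path does the saddle point sit? In the calculation, the transition state is early in both paths.

How high are the two barriers? For the energies, the setting, unless another is named: electronic energy, ωB97M-V/def2-TZVP//B3LYP-D3(BJ)/def2-SVP, the gas phase, with a barrier measured from the separated molecules. Both paths start from one pair of molecules, and here the barrier in electronic energy above the separated molecules at ωB97M-V/def2-TZVP//B3LYP-D3(BJ)/def2-SVP in the gas phase on path 1, 19.0 kcal/mol, and that on path 2, 18.9 kcal/mol, are about the same. Written as a gap, the barrier in electronic energy above the separated molecules at ωB97M-V/def2-TZVP//B3LYP-D3(BJ)/def2-SVP in the gas phase of path 2 and that of path 1 lie 0.1 kcal/mol apart, which counts as about the same. The verdict for these notes: path 2 and path 1 lie too close to name a winner.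

And the two products? The reaction energy in electronic energy between the separate, relaxed molecules of the two sides at ωB97M-V/def2-TZVP//B3LYP-D3(BJ)/def2-SVP in the gas phase on path 1, -55.3 kcal/mol, and that on path 2, -55.2 kcal/mol, are about the same.

What, then, sets the two transition states apart? One comparison covers the shared ground: the two paths are about the same in the mean share of their change in bond order that the two forming bonds have made and the charge on C3, all at the transition state. How evenly do the two new bonds come along on each path? The synchronicity at the transition state of path 2, 0.89, is larger than that at the transition state of path 1, 0.72.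

Next, the atoms that take part in the new bonds. I keep them apart by name: N7 bonds to C9 on path 1 and to C5 on path 2. Path 1 shows a charge of -0.08 e on N7 at the transition state of path 1, a charge of -0.04 e on C5 and a charge of -0.10 e on C9. Path 2 shows a charge of -0.10 e on N7 at the transition state of path 2, a charge of -0.10 e on C9 and a charge of -0.05 e on C5.

A second pair of barriers belongs in these notes: the barrier in electronic energy above the separated molecules at B3LYP-D3(BJ)/def2-SVP in the gas phase on path 1, 15.3 kcal/mol, and that on path 2, 16.0 kcal/mol, are about the same.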